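`[C-:6]#[O+:5].C=[C:3](N(C)C)[NH2:9]`

The bonds to watch are C6-C3, C6-N9 and C3-N9, made and broken in `[C-:6]#[O+:5].C=[C:3](N(C)C)[NH2:9]>>C=[C:3](N(C)C)[C:6](=[O:5])[NH2:9]`. Sorted by what happens to the bonds, this step stands with steps that start from two molecules, from a public data set, recomputed alike, in which likewise a carbon-carbon bond forms, a carbon-nitrogen bond forms, a carbon-nitrogen bond breaks and a carbon-oxygen triple bond becomes a double bond. Membership goes by the changing bonds and by which of them share an atom, not by what else the molecules bear; the largest member has 10 non-hydrogen atoms.

One molecule is carbon monoxide: C6 is its carbon and O5 its oxygen, joined by a triple bond, with a formal negative charge on C6 and a formal positive charge on O5. The other is an alkene with two nitrogens on the same carbon. C3 carries a methylene end through its double bond, a dimethylamino group, and a primary amino group whose nitrogen is N9. C3 bears no hydrogen, and N9 bears two. The carbon of carbon monoxide ends up between C3 and N9: C6-C3 forms, C6-N9 forms, and C3-N9 breaks. C6-O5 drops to a double bond, and the two formal charges are gone. At the saddle point, C3, C6 and N9 make a three-membered ring, and O5 lies outside it. What is new in the product is a primary amide group on C3, with C6 bearing the carbonyl oxygen O5, the nitrogen N9 and the bond to C3.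

Gas phase, electronic energies, barriers from the separated molecules; the geometries come from B3LYP-D3(BJ)/def2-SVP. Between M06-2X/def2-TZVP and ωB97M-V/def2-TZVP this step's barrier moves by +0.3 kcal/mol: from 83.8 kcal/mol to 84.1 kcal/mol. The 68 steps of its class computed alike show +0.5 kcal/mol in the median for that change, eight of ten between -0.4 kcal/mol and +1.3 kcal/mol: this step lies inside that span. The class's median move is small, +0.5 kcal/mol, so it is the allowance that counts; what carries over to a next step computed alike is the barrier at M06-2X/def2-TZVP plus the class's median, with an allowance of 0.9 kcal/mol, as an estimate of the barrier at ωB97M-V/def2-TZVP: in the class itself that held for eight of ten or more of the steps. This step's own two misses: 0.3 kcal/mol with nothing added, 0.2 kcal/mol with the median added (84.3 kcal/mol against 84.1 kcal/mol); the second is within the allowance. This step is itself among the 68 steps counted.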